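As drawn, one molecule brings a ketone oxygen and a ketene carbon to the reaction, and the other brings the two carbons of an alkyne: `COC(=O)C[C:4](=[O:9])[CH:7]=[C:8]=[O:1].C[C:3]#[CH:2]>>COC(=O)C[c:4]1[o:9][c:3](C)[cH:2][c:8](=[O:1])[cH:7]1`. As drawn, from left to right, this step is a [4+2] cycloaddition of an alpha-oxoketene with an alkyne to a 4H-pyran-4-one. In `COC(=O)C[C:4](=[O:9])[CH:7]=[C:8]=[O:1]`, O9 sits on C4, and C4 carries a methylene group that links it to a methyl ester. C7, with one hydrogen, stands between C4 and the ketene carbon C8, which holds O1. In `[CH:2]#[C:3]C`, which is propyne, C3 bears a methyl group and C2 bears a hydrogen. Two bonds form: O9-C3 forms between the ketone oxygen and the methyl-bearing end of the alkyne, and C8-C2 forms between the ketene carbon and the hydrogen-bearing end. A six-membered ring of C4, O9, C3, C2, C8 and C7 closes in `COC(=O)C[c:4]1[cH:7][c:8](=[O:1])[cH:2][c:3](C)[o:9]1`. Within it, O9-C4 drops to a single bond, C4-C7 rises to a double bond, C7-C8 drops to a single bond, and C3-C2 drops to a double bond. Every structure stays as optimised in the gas phase; a solvent model changes the energy alone; every barrier here is an electronic energy at B3LYP-D3(BJ)/def2-SVP; every barrier is taken from the separated molecules. This step's barrier is 13.0 kcal/mol in the gas phase and 14.8 kcal/mol in a conductor-like polarizable continuum model of acetonitrile: a change of +1.8 kcal/mol. With 277 steps of this class counted, the median of the shifts is +2.6 kcal/mol, and +1.4 kcal/mol to +3.3 kcal/mol is the span of eight in ten; this step, itself counted, lies within that span. Turning to a further step of this class, the class's rule gives that step's barrier in the conductor-like model of acetonitrile as the one in the gas phase plus 2.6 kcal/mol; the margin that goes with the estimate is 1.2 kcal/mol, the span's greatest distance from the median; such a margin leaves the continuum model's own error aside. Worked through for this step, 13.0 kcal/mol plus 2.6 kcal/mol equals 15.6 kcal/mol; in the conductor-like model of acetonitrile the calculation finds 14.8 kcal/mol; the gap, 0.8 kcal/mol, lies inside the margin; with nothing added the gap would be 1.8 kcal/mol. With the geometries unchanged, a better level, ωB97M-V/def2-TZVP, gives this step a gas-phase barrier of 20.6 kcal/mol.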